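`O=Cc1cccc([C:7]#[N+:4][S-:9])c1.C[CH:3]=[CH2:8]`

Two bonds have to be made, C7-C3 and S9-C8, and no bond is drawn as broken outright: `O=Cc1cccc([C:7]#[N+:4][S-:9])c1.C[CH:3]=[CH2:8]>>C[C@H:3]1[C:7](c2cccc(C=O)c2)=[N:4][S:9][CH2:8]1`. The step drawn here, read from left to right, is a 1,3-dipolar cycloaddition of a nitrile sulfide to an alkene. The first reactant, `O=Cc1cccc([C:7]#[N+:4][S-:9])c1`, is a benzene ring with a formyl group and, meta to it, a nitrile sulfide chain of C7, N4 and S9, with C7 attached to the ring, a triple bond C7-N4, a formal positive charge on N4 and a formal negative charge on S9. Its partner, `[CH2:8]=[CH:3]C`, is propene: the C3-C8 double bond has a methyl group on C3 and is a terminal methylene at C8. The product side holds one neutral molecule, `C[C@@H:3]1[CH2:8][S:9][N:4]=[C:7]1c1cccc(C=O)c1`, with a five-membered ring of C3, C7, N4, S9 and C8. The new bond C7-C3 joins the nitrile carbon, which carries the aryl ring, to the alkene carbon that carries the methyl group. The new bond S9-C8 joins the sulfur end of the chain to the methylene end of the alkene. C3-C8 drops to a single bond, and C7-N4 is drawn double on the product side, where the formal charges on N4 and S9 are gone. C3 is a stereocentre in the product, drawn as one configuration. The class is one in which two molecules become one; each reaction energy is the difference between the separate, relaxed molecules of the two sides: what the product side has, less what the reactant side has; everything here is at B3LYP-D3(BJ)/def2-SVP in the gas phase, the geometries and harmonic frequencies too. This step's reaction energy is -45.8 kcal/mol in electronic energy and -41.5 kcal/mol with zero-point energy: a correction of +4.3 kcal/mol. The correction is a change in zero-point energy, the energy that every vibration keeps even at absolute zero: where two molecules join, part of their translation and rotation turns into new vibrations, which add to the product side's zero-point energy. Leaving the class aside and counting all 22,029 computed steps in which two molecules become one, none larger than 28 non-hydrogen atoms, the correction has a median of +4.5 kcal/mol, and four in five lie between +3.4 kcal/mol and +5.6 kcal/mol; where no class is known, add 4.5 kcal/mol to the electronic reaction energy and keep a margin of 1.1 kcal/mol. That margin comes from the classes counted, most of them cycloadditions, and holds less often outside them. Counting this class alone, 792 steps give a median correction of +3.8 kcal/mol, four in five between +3.3 kcal/mol and +4.6 kcal/mol; the step told here stands inside that range. On a further step of the class the estimate of the reaction energy with zero-point energy is its electronic reaction energy plus 3.8 kcal/mol, give or take 0.8 kcal/mol, that range's farthest reach from its median; such a margin covers the correction alone and says nothing of how accurate either reaction energy is. For this step the count of molecules alone leads to -41.3 kcal/mol, the calculation to -41.5 kcal/mol: a gap of 0.2 kcal/mol, inside the count's margin of 1.1 kcal/mol. With the class known, -45.8 kcal/mol plus 3.8 kcal/mol comes to -42.0 kcal/mol, which leaves 0.5 kcal/mol to the computed -41.5 kcal/mol, inside the class's margin of 0.8 kcal/mol; of the two the rule by the count of molecules lands nearer. On the same geometries the more reliable ωB97M-V/def2-TZVP gives this step an electronic reaction energy of -53.8 kcal/mol.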